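The question is how high the barrier is and what the transition state looks like in the step `[N-:6]=[N+:1]=[O:4].C/[CH:8]=[CH:2]/CC#N>>C[C@@H:8]1[O:4][N:1]=[N:6][C@H:2]1CC#N`.

The forecaster judged nitrous oxide a poor dipole on first sight of the structures. As drawn, from left to right, this step is a 1,3-dipolar cycloaddition of nitrous oxide to an alkene. Partner A is `[N-:6]=[N+:1]=[O:4]`, which bears N1, O4 and N6, and partner B is `C/[CH:8]=[CH:2]/CC#N`, which bears C2 and C8. In partner A the chain of atoms runs from N6 through N1 to O4, and N1 stands in the middle. In partner B, C2 carries the cyanomethyl group and C8 carries the methyl group. O4-C8 and N6-C2 are the two bonds that form, and they close a ring of five atoms: C2, C8, O4, N1 and N6. O4-N1 drops to a single bond in the product, and C8-C2 drops to a single bond too.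

The forecaster expected the two forming bonds to develop unevenly. It reasoned that N6 would be the more nucleophilic end (probably a mistake, as in nitrous oxide that end is usually taken to be the oxygen) and that N6-C2 would be the more advanced bond at the transition state. On that premise it judged that O4 would be less willing to engage and that O4-C8 would stay the longer bond. The forecaster expected the cyano group to make C2 slightly more electrophilic and better suited to accept the nitrogen, though that polarity is probably mistaken, as the group's pull should leave C8 the more electrophilic alkene carbon. It also expected the methyl group to make C8 a little richer in electrons and better matched to the oxygen end, though this polarity too is probably mistaken, as a methyl group enriches the far carbon of an alkene, here C2. The forecaster judged that the influence of both groups would be modest.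

For the energy, the forecaster reasoned that the ground state of partner A would be very stable and that its frontier orbitals would lie low and match a simple alkyl-substituted alkene poorly. It expected heavy bending at N1 before either new bond could form. The forecaster concluded that the barrier should be high and that it should exceed what commoner dipoles show with unactivated alkenes. It thought the two alkyl groups on the alkene would take a little off the top. The forecaster concluded that the transition state would be central, with the ring only partly formed.

Now to the calculation. The optimised transition state has a single imaginary frequency of 462i cm-1. The path has a single stage. Within that mode, O4-C8 makes up 45% of the stretching of the two forming bonds in the imaginary mode, and N6-C2 makes up 55% of the stretching of the two forming bonds in the imaginary mode.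

Next come the distances between the reacting ends. The optimised structure has O4-C8 measuring 2.08 Å at the transition state; the forecast of 2.35 Å for O4-C8 turned out 0.27 Å too long. The nitrogen end of the ring shows N6-C2 measuring 2.01 Å. The forecast of 2.15 Å for N6-C2 turned out 0.14 Å too long, which counts as a hit. In the finished ring the calculation has O4-C8 measuring 1.45 Å at the product end of the path and N6-C2 measuring 1.48 Å.

The bond orders are of Wiberg's kind, in the IAO basis, at B3LYP-D3(BJ)/def2-SVP. The two new links appear as O4-C8 with a bond order of 0.33 at the transition state and N6-C2 with a bond order of 0.44. Bonds already present in the partners appear as O4-N1 with a bond order of 1.40, C8-C2 with a bond order of 1.46 and N6-N1 with a bond order of 2.08. Put as progress, O4-C8 stands at 36% of its change in bond order, and N6-C2 stands at 45% of its change in bond order. On average the two forming bonds stand at 41% of their change in bond order. The blind forecast that the transition state would be central holds: the transition state is central.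

The energies remain, and unless the sentence names something else, read every energy as electronic energy at ωB97M-V/def2-TZVP on geometries from B3LYP-D3(BJ)/def2-SVP in the gas phase and every barrier as measured from the complex of the two partners. On the frontier orbitals, the gap from the HOMO of partner B to the LUMO of partner A at B3LYP-D3(BJ)/def2-SVP, 6.7 eV, is smaller than the gap from the HOMO of partner A to the LUMO of partner B at B3LYP-D3(BJ)/def2-SVP, 9.4 eV. Of the two partners, the electronic distortion energy of partner B at B3LYP-D3(BJ)/def2-SVP in the gas phase, 10.0 kcal/mol, is smaller than that of partner A, 35.0 kcal/mol. Weighing the reshaping of the partners against their attraction, the 35.0 kcal/mol of electronic energy to distort partner A, the 10.0 kcal/mol of electronic energy to distort partner B and the electronic interaction energy of -21.2 kcal/mol between them add up to the barrier of 23.8 kcal/mol in electronic energy above the separated molecules at B3LYP-D3(BJ)/def2-SVP in the gas phase. The overall change of the step comes with a -8.1 kcal/mol reaction energy between the minima at the two ends of the path, in electronic energy at ωB97M-V/def2-TZVP//B3LYP-D3(BJ)/def2-SVP in the gas phase. The climb that the question asks about comes out as a 32.5 kcal/mol barrier above the complex of the two partners, in electronic energy at ωB97M-V/def2-TZVP//B3LYP-D3(BJ)/def2-SVP in the gas phase; the blind forecast of 26.5 kcal/mol for the barrier in electronic energy above the complex of the two partners at ωB97M-V/def2-TZVP//B3LYP-D3(BJ)/def2-SVP in the gas phase turned out 6.0 kcal/mol too low.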